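The ring of `C[c:5]1[n:1][cH:6][cH:10][n:4][n:11]1` has six atoms, three of them nitrogen. C5 carries the methyl group and sits between N1 and N11. C10 carries a hydrogen and sits between C6 and N4. These two carbons lie opposite each other in the ring. In `[CH2:7]=[CH:8]OC(C)=O` the ester oxygen of the acetate group stands on C8, one end of the double bond, and C7 is the bare methylene end. With labels on the reacting atoms, the step is `C[c:5]1[n:1][cH:6][cH:10][n:4][n:11]1.CC(=O)O[CH:8]=[CH2:7]>>CC(=O)O[C@@H:8]1[C@H:10]2[CH:6]=[N:1][C@:5](C)([N:11]=[N:4]2)[CH2:7]1`.

The step drawn here, read from left to right, is a Diels-Alder reaction of an azine with an alkene.

Two new bonds form: C5-C7 joins the methyl-bearing carbon to the methylene end, and C10-C8 joins the hydrogen-bearing carbon to the carbon with the ester oxygen. C7-C8 drops to a single bond. In the product as drawn, C5 and C10 are bridgehead carbons, so three bridges of two atoms each link them: C7-C8, N1-C6 and N11-N4. The last two of these are drawn as double bonds. The methyl group stays on C5, and the acetate group stays on C8.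

What do the two new bonds look like on the way up? Numbers are needed from here on. Barriers are counted from the complex of the two partners; unless something else is named they are given in electronic energy, in the gas phase, at B3LYP-D3(BJ)/def2-SVP. In the same way, by bond order is meant the Wiberg bond order in the IAO basis, by charge the IAO charge. The atoms to watch are the pairs C5 and C7, C10 and C8. In the calculation, at 26% of the stretch of the path in which the bonds change the electronic energy at B3LYP-D3(BJ)/def2-SVP in the gas phase is 18.7 kcal/mol above the complex of the two partners, with C5-C7 at 2.31 Å (bond order 0.16), C10-C8 at 2.43 Å (0.13).

How high is the top of the path? The climb comes out as a 25.6 kcal/mol barrier in electronic energy above the complex of the two partners at B3LYP-D3(BJ)/def2-SVP in the gas phase. Beside it stands a 26.8 kcal/mol barrier in electronic energy above the complex of the two partners at ωB97M-V/def2-TZVP//B3LYP-D3(BJ)/def2-SVP in the gas phase.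

Where along the path does that top stand? The transition state lies at 53% of the stretch of the path in which the bonds change, and judged by how far the bond changes have come, the transition state is central.

Do the two new bonds change together or one after the other? Along the path the bonds change in one stage. Each bond also has its own mark on that stretch. C5-C7 reaches half of its change at 54% of the stretch of the path in which the bonds change, and C10-C8 reaches half of its change at 61% of that stretch.

Now the far side of the transition state. The same two pairs of atoms are the ones to look at, C5 with C7 and C10 with C8, the links that tie the alkene carbons to the former ring. On that side, at 95% of the stretch of the path in which the bonds change the electronic energy at B3LYP-D3(BJ)/def2-SVP in the gas phase is 2.3 kcal/mol above the complex of the two partners, with C5-C7 at 1.64 Å (bond order 0.89), C10-C8 at 1.76 Å (0.83). At 95% of that stretch the path is not yet at its end: the energy there lies 7.9 kcal/mol above the minimum at the product end of the path. The step carries a reaction energy in electronic energy between the minima at the two ends of the path at B3LYP-D3(BJ)/def2-SVP in the gas phase that comes to -5.6 kcal/mol. With the geometries unchanged, a better level, ωB97M-V/def2-TZVP, gives this step a reaction energy of -12.3 kcal/mol.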